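Which groups sit on or next to the reacting atoms of `Cc1ccc([C:10](=[O:2])[CH:1]=[C:8]=[O:4])cc1.CO[C:7]#[CH:9]>>CO[c:7]1[o:2][c:10](-c2ccc(C)cc2)[cH:1][c:8](=[O:4])[cH:9]1`?

As drawn, from left to right, this step is a [4+2] cycloaddition of an alpha-oxoketene with an alkyne to a 4H-pyran-4-one.

In the alpha-oxoketene, C10 is a ketone carbon: it carries O2 and a para-tolyl ring, and it is joined to C1. C1 bears one hydrogen and links C10 to C8, the ketene carbon, which carries O4. The chain O2, C10, C1, C8 is the four-atom part of the cycloaddition.

What does the alkyne bring? Methoxyethyne offers a two-carbon unit. C7 carries the methoxy group through its oxygen, C9 carries one hydrogen, and a triple bond joins the two carbons.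

Which atoms meet? The ketone oxygen O2 meets C7, the carbon with the methoxy group, and C8 meets C9, the carbon with the hydrogen. Two bonds form, O2-C7 and C8-C9, and no bond breaks.

What becomes of the bonds already present in the chain and the alkyne? O2-C10 drops to a single bond. C10-C1 rises to a double bond. C1-C8 drops to a single bond. C7-C9 drops from a triple to a double bond.

What is new in the product? It has a six-membered ring of five carbons and O2. C7 now bears the ring oxygen and the methoxy group, C8 holds the carbonyl oxygen O4 and the new link to C9, and C10 keeps the para-tolyl ring beside the ring oxygen.

Gas phase, electronic energies, barriers from the separated molecules; the geometries come from B3LYP-D3(BJ)/def2-SVP. The barrier of this step: 10.5 kcal/mol at M06-2X/def2-TZVP; 10.2 kcal/mol at ωB97M-V/def2-TZVP; the move, -0.3 kcal/mol. That move has a median of -0.8 kcal/mol in its class (47 steps computed alike) and runs from -1.6 kcal/mol to -0.2 kcal/mol in eight of ten: this step lies inside that span. What to allow for on a next step of this class computed alike: 0.8 kcal/mol around the barrier at M06-2X/def2-TZVP with the class's median added, as in eight of ten or more of these steps. This step's own sum, 9.7 kcal/mol, misses its barrier at ωB97M-V/def2-TZVP by 0.5 kcal/mol: within the allowance.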